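`C=[CH:7][N:4](C)[CH:6]=[C:1](N)[NH2:5]`

Take the ring of six atoms in which the bonds change: H5, N5, C1, C6, N4 and C7, in the reaction `C=[CH:7][N:4](C)[CH:6]=[C:1](N)[NH2:5]>>[H]/[N:5]=[C:1](N)/[CH:6]=[N:4]\C.C=[CH2:7]`. Walk round this ring on the reactant, `C=[CH:7][N:4](C)[CH:6]=[C:1](N)[NH2:5]`. H5 is bonded to N5, and N5 carries one further hydrogen. N5 is joined to C1, which also carries a second amino group and is double-bonded to C6. C6 bears one hydrogen and is joined to N4. N4 carries a methyl group and is joined to C7, the inner carbon of a vinyl group. C7 and H5 have no bond in the reactant, and that is the link that closes the ring.

Two molecules stand on the product side. `[H]/[N:5]=[C:1](N)/[CH:6]=[N:4]\C` keeps N5, C1, C6 and N4 in one chain, with the methyl group on N4 and the amino group on C1. `C=[CH2:7]` is ethylene, and it holds C7 with H5 bonded to it.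

Reading the drawings bond by bond, C7-H5 forms, N5-H5 breaks and N4-C7 breaks. C1-N5 rises to a double bond, C1-C6 drops to a single bond and N4-C6 rises to a double bond. All six changes belong to the same step, and the drawings alone leave several things open.

To follow these changes there are lengths and bond orders, and bond orders are Wiberg bond orders in the IAO basis. Where on the path does the transition state lie? How high is the barrier? Do the two bonds on H5 change together, or one after the other? And how far has each breaking or forming bond come at the transition state?

Now for the path itself. What follows is electronic energy at B3LYP-D3(BJ)/def2-SVP in the gas phase wherever nothing else is named, with each barrier counted from the minimum at the reactant end of the path. Start with the position of the saddle point: the transition state comes at 52% of the stretch of the path in which the bonds change. As for its character, judged by how far the bond changes have come, the transition state is central.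

In the ring, the eye goes to the pair of bonds on H5 and to the link N4-C7, and here at 52% of the stretch of the path in which the bonds change the electronic energy at B3LYP-D3(BJ)/def2-SVP in the gas phase is 71.6 kcal/mol above the minimum at the reactant end of the path, with C7-H5 at 1.42 Å (bond order 0.42), N5-H5 at 1.27 Å (0.49), N4-C7 at 2.06 Å (0.40). The climb to this point comes out as a 71.6 kcal/mol barrier in electronic energy above the minimum at the reactant end of the path at B3LYP-D3(BJ)/def2-SVP in the gas phase. Beside it stands a 78.2 kcal/mol barrier in electronic energy above the minimum at the reactant end of the path at ωB97M-V/def2-TZVP//B3LYP-D3(BJ)/def2-SVP in the gas phase.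

Next comes the question about H5, the atom that passes from nitrogen to carbon. Along the path N5-H5 and C7-H5 change together. On the scale of the stretch, N5-H5 reaches half of its change at 53% of the stretch of the path in which the bonds change. For the new bond, C7-H5 reaches half of its change at 54% of that stretch. Taking the whole set of changes, along the path the bonds change in one stage.

That leaves the comparison of the bonds at the saddle point itself. N5-H5 and C7-H5 are about equally far along at the transition state. Turning to the link between N4 and C7, at the transition state, C7-H5 is less advanced than N4-C7. Against the bond that H5 leaves, N4-C7 is further along than N5-H5 at the transition state.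

Past the barrier, the same three bonds are the ones to watch, on the carbon that ends up in ethylene and on the nitrogen that gives up H5. At 100% of the stretch of the path in which the bonds change the electronic energy at B3LYP-D3(BJ)/def2-SVP in the gas phase is 34.6 kcal/mol above the minimum at the reactant end of the path, with C7-H5 at 1.09 Å (bond order 0.88), N5-H5 at 1.85 Å (0.07), N4-C7 at 2.53 Å (0.02). The point at 100% of that stretch is not the path's end: its energy stands 18.8 kcal/mol above the minimum at the product end of the path. The path closes with a reaction energy in electronic energy between the minima at the two ends of the path at B3LYP-D3(BJ)/def2-SVP in the gas phase that comes to 15.8 kcal/mol.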